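`Fc1c(F)c(F)c([N+:10](=[CH2:5])[CH-:8]/[CH:9]=[CH:3]\[CH3:4])c(F)c1F`

What has to be made and what has to be broken at H4-C5 and H4-C4 in `Fc1c(F)c(F)c([N+:10](=[CH2:5])[CH-:8]/[CH:9]=[CH:3]\[CH3:4])c(F)c1F>>Fc1c(F)c(F)c([N:10]([CH3:5])/[CH:8]=[CH:9]\[CH:3]=[CH2:4])c(F)c1F`?

The step drawn here, read from left to right, is a [1,6] shift of hydrogen from a methyl group, cis to the dipole on the far carbon of the vinyl group, to the methylene end of a vinyl azomethine ylide, giving an N-methyl-1-aminodiene.

H4-C5 is the bond to make and H4-C4 is the bond to break, and H4 is the same hydrogen on both sides of the arrow. Let us take the two molecules in turn. The left-hand molecule is neutral overall but carries two formal charges: the plus charge stands on N10 and the minus charge on C8. C5 is a methylene carbon with two hydrogens of its own, doubly bonded to N10, and N10 also bears a pentafluorophenyl ring. C4 is the carbon of the methyl group, and H4 is one of its three hydrogens.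

Now the right-hand molecule, which carries no formal charge at all. C5, now bonded to the former H4, is a methyl carbon with three hydrogens, and N10 is a neutral amine nitrogen. N10-C5 drops to a single bond. C4 keeps two hydrogens and is the terminal carbon of the diene.

Follow the carbon chain from C4 to C8, one bond at a time. C4-C3 rises to a double bond. C3-C9 drops to a single bond. C9-C8 rises to a double bond, and the formal charge on C8 is gone.

In this class one molecule becomes another; energies, geometries and harmonic frequencies alike come from B3LYP-D3(BJ)/def2-SVP, gas phase; the two reaction energies told here are taken between the reactant and the product, each at its lowest located minimum, as the product side's energy less the reactant side's; 298.15 K, every species an ideal gas at 1 atm; the entropy term means minus the temperature times the entropy of the product side less that of the reactant side, so lost entropy shows as a plus. The electronic reaction energy of this step, -29.3 kcal/mol, becomes -27.1 kcal/mol in free energy: the correction amounts to +2.2 kcal/mol. As many molecules come out as went in, so free motion is neither won nor lost to speak of: the entropy term alone comes to +1.2 kcal/mol; zero-point energy and thermal enthalpy make up the other +1.0 kcal/mol of the correction. Whatever the class, over 17,607 computed steps in which one molecule becomes another, the largest with 26 non-hydrogen atoms, the corrections centre on a median of +0.1 kcal/mol, with four in five between -1.6 kcal/mol and +3.1 kcal/mol; so the rule by the count of molecules reads, for a step of no known class: its electronic reaction energy unchanged, with 3.0 kcal/mol as the margin. In this one class 127 steps are counted: median correction +1.4 kcal/mol, four fifths of them between +0.3 kcal/mol and +2.5 kcal/mol; the step told here stands inside that range. Knowing the class sharpens the estimate: add 1.4 kcal/mol to the electronic reaction energy of a further step to reach the one in free energy, margin 1.1 kcal/mol, that range's farthest reach from its median, which covers at least four in five of the counted steps; a margin here is on the correction alone, not on the reaction energy's own accuracy; 1.1 kcal/mol on a median correction of 1.4 kcal/mol: more than half: what the class adds for a further step is the direction of the correction more than a number. Worked on this step, the rule by the count of molecules keeps -29.3 kcal/mol; the calculation has -27.1 kcal/mol; the two lie 2.2 kcal/mol apart, inside the count's margin of 3.0 kcal/mol. By the class's rule the estimate is -29.3 kcal/mol plus 1.4 kcal/mol, or -27.9 kcal/mol: a gap of 0.8 kcal/mol to the computed -27.1 kcal/mol, inside that rule's margin of 1.1 kcal/mol; the nearer estimate is the class's.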